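I start with the drawing: `C(c1cnccc1)N1C(=O)C[C@H]([C@H]([N+](=O)[O-])[C@H]1c1cc(c([c:6]c1)OC[CH:7]=[CH2:8])CO)c1ccccc1Br>>c1ccc(c(c1)[C@@H]1CC(=O)N([C@H](c2c[c:6]3[C@H:7]([CH2:8])COc3c(c2)CO)[C@H]1[N+]([O-])=O)Cc1cnccc1)Br`. C6 is a ring carbon of the arene and carries the radical. The ring carbon next to it bears the allyl ether oxygen. The oxygen leads through a methylene to C7, the inner alkene carbon, and C8 is the terminal methylene. The hydroxymethyl group sits on the other neighbour of the oxygen-bearing carbon. The lactam ring, with its nitro group, is attached to the arene carbon opposite the oxygen-bearing carbon. I commit to the bond changes. C7-C6 forms. C8-C7 drops to a single bond.

In kind, the step is a closure of a five-membered ring by an aryl radical onto an allyl group.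

What should this cost? The forecaster judged the aryl radical very reactive and expected a strongly exothermic addition. The transition state should therefore be early. The forecaster reasoned that the tether must bend for the alkene pi orbital to meet the in-plane radical orbital. The chain would also have to leave its favoured orientation. The short link through oxygen should add a little to that cost. The forecaster concluded that the closure should be very fast. The forming bond should be long, but the small ring should pull it somewhat tighter.

Now the geometry. The optimised structure shows C7-C6 at 2.31 Å in the transition structure and C8-C7 at 1.34 Å at the transition state. The forecast of 2.27 Å for C7-C6 proved 0.04 Å too short. I set the two sides of the alkene bond next to each other: C8-C7 at 1.32 Å in the path's first minimum and C8-C7 at 1.48 Å at the product end. The new ring bond comes out as C7-C6 at 1.52 Å at the path's end.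

Now the energy. Barriers count from the minimum on the reactant side, as gas-phase electronic energy. Behind both geometries and energies stands the neural network potential OrbMol v2. The calculation finds a barrier of 3.1 kcal/mol. The blind forecast of 6.5 kcal/mol for the barrier ended up 3.4 kcal/mol too high. For the whole step I get a -33.6 kcal/mol reaction energy, between the two end minima. One starting conformer lies behind the barrier. The potential imitates ωB97M-V with def2-TZVPD.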